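Notes to self on one swapped group. Start with what is drawn: `O=c1o[cH:1][cH:5][cH:6][c:8]1C(F)(F)F.CC(C)(C)[C:7]#[CH:3]>>CC(C)(C)[C:7]1=[CH:3][C@H:1]2OC(=O)[C@:8]1(C(F)(F)F)[CH:6]=[CH:5]2`. In the ring lactone `O=c1o[cH:1][cH:5][cH:6][c:8]1C(F)(F)F`, C8 carries the trifluoromethyl group and sits beside the lactone carbonyl, while C1 carries the ring oxygen. The alkyne `[CH:3]#[C:7]C(C)(C)C` has a tert-butyl group on C7 and a bare hydrogen on C3. The second member swaps that alkyne for `[CH:3]#[C:7]c1ccco1`, with a 2-furyl group on C7. Everything else stays the same. The changed group sits directly on an atom that gains a bond. C8-C7 forms at one end and C1-C3 forms at the other, closing a bicyclic lactone.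

From these drawings alone, the forecaster reasoned that the carbonyl and the trifluoromethyl group would pull electron density out of the ring. It reasoned that the ring would then accept density from the alkyne. The forecaster expected a furan-bearing alkyne to give up density more readily than one with a saturated alkyl group, and it thought the furan could also carry the positive charge expected at C7. The forecaster pictured the tert-butyl group pushed against the trifluoromethyl group as C7 neared C8, and it thought a flat furyl ring could turn aside. The forecaster concluded that both arguments would give the 2-furyl member the lower barrier, by a clear gap.

Barriers are counted from the separated molecules; unless something else is named they are given in electronic energy, in the gas phase, at ωB97M-V/def2-TZVP//B3LYP-D3(BJ)/def2-SVP. On the direction of the effect, the blind forecast that the 2-furyl member would have the lower barrier holds: the barrier in electronic energy above the separated molecules at ωB97M-V/def2-TZVP//B3LYP-D3(BJ)/def2-SVP in the gas phase for the tert-butyl member, 26.0 kcal/mol, is higher than that for the 2-furyl member, 22.8 kcal/mol. The blind forecast of 3.0 kcal/mol for the gap by which the 2-furyl member would lie below the other, both barriers taken in electronic energy above the separated molecules at ωB97M-V/def2-TZVP//B3LYP-D3(BJ)/def2-SVP in the gas phase, came out 0.2 kcal/mol too small, which counts as a hit. Set side by side, the barrier in electronic energy above the separated molecules at ωB97M-V/def2-TZVP//B3LYP-D3(BJ)/def2-SVP in the gas phase of the 2-furyl member lies 3.2 kcal/mol below that of the tert-butyl member.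

Now the two transition states, one bond at a time. By bond order is meant the Wiberg bond order in the IAO basis, at B3LYP-D3(BJ)/def2-SVP. The changed group stands on C7. The bond to look at next is C8-C7. C8-C7 at the transition state of the 2-furyl member, 3.16 Å, is longer than that bond at the transition state of the tert-butyl member, 2.86 Å. Within each member, the two forming bonds can be read against each other. C1-C3 at the transition state of the tert-butyl member, 1.90 Å, is shorter than C8-C7, 2.86 Å, and C1-C3 at the transition state of the 2-furyl member, 1.88 Å, is shorter than C8-C7, 3.16 Å. At the transition state of the tert-butyl member, C8-C7 is less advanced than C1-C3, and C1-C3 is further along than C8-C7 at the transition state of the 2-furyl member. The two members are about the same in the C1-C3 distance and the mean share of their change in bond order that the two forming bonds have made, all at the transition state. On how evenly the two new bonds move, the synchronicity at the transition state of the 2-furyl member, 0.31, is smaller than that at the transition state of the tert-butyl member, 0.56. Along the reaction path, the transition state is early in both members. As for where the step ends, the reaction energy in electronic energy between the separate, relaxed molecules of the two sides at ωB97M-V/def2-TZVP//B3LYP-D3(BJ)/def2-SVP in the gas phase for the tert-butyl member, -32.1 kcal/mol, is higher than that for the 2-furyl member, -37.7 kcal/mol. Back to the barriers: the barrier in electronic energy above the separated molecules at B3LYP-D3(BJ)/def2-SVP in the gas phase for the 2-furyl member, 12.9 kcal/mol, is lower than that for the tert-butyl member, 18.9 kcal/mol.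

And the C8-C7 distance at the transition state, how does it go with the barrier here?

In this pair the lower barrier in electronic energy above the separated molecules at ωB97M-V/def2-TZVP//B3LYP-D3(BJ)/def2-SVP in the gas phase goes with the longer C8-C7 distance at the transition state.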